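The bonds to be made in `O=C(C(F)(F)F)[C:6]#[N+:7][S-:9].C1CC1[C:8](C1CC1)=[O:4]>>O=C(C(F)(F)F)[C:6]1=[N:7][S:9][O:4][C:8]1(C1CC1)C1CC1` are C6-C8 and S9-O4.

The step drawn here, read from left to right, is a 1,3-dipolar cycloaddition of a nitrile sulfide to a carbonyl group.

This way round is one of two ways in which these two partners could add; calculation alone does not settle which way such partners take in an experiment.

Which molecule brings C6 and S9? It is `O=C(C(F)(F)F)[C:6]#[N+:7][S-:9]`, a chain of C6, N7 and S9 in which C6-N7 is a triple bond and S9 is singly bonded to N7. N7 carries a formal positive charge and S9 a formal negative charge. C6 bears one further group, a trifluoroacetyl group, joined to it through that group's carbonyl carbon.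

What does the other molecule bring? It is the ketone `C1CC1[C:8](C1CC1)=[O:4]`, and its carbonyl group consists of C8 and O4, joined by the double bond C8-O4. C8 bears two cyclopropyl groups, each a three-membered ring of carbon atoms. O4 has no other neighbour.

Which atom meets which? The carbon C6 bonds to the carbon C8, and S9 bonds to O4.

What becomes of the bonds already there? C6-N7, triple as drawn, becomes a double bond, and C8-O4 drops to a single bond. The drawing of the product carries no formal charge on N7 or S9.

What is new in the product? `O=C(C(F)(F)F)[C:6]1=[N:7][S:9][O:4][C:8]1(C1CC1)C1CC1` contains a five-membered ring of C6, N7, S9, O4 and C8. C8 now bears four single bonds, to O4, to C6 and to its two cyclopropyl groups. S9 now links N7 and O4.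

In the steps of this class two molecules meet at the saddle point; either barrier is a height above the separated molecules; energies, harmonic frequencies and geometries are from B3LYP-D3(BJ)/def2-SVP, each gas ideal, 1 atm, 298.15 K. Zero-point energy, thermal enthalpy and entropy all change on the way up; the first two changes, and minus the temperature times the third, make the electronic barrier a free energy of activation. This step's correction, +14.6 kcal/mol, is the barrier in free energy, 29.2 kcal/mol, less the electronic barrier, 14.6 kcal/mol. +14.6 kcal/mol is the entropy term by itself: where two molecules moved and turned freely, one unit does so at the saddle point, and the rest has become vibration. Over 52 counted steps of the class: a median correction of +13.8 kcal/mol, +12.3 kcal/mol to +15.1 kcal/mol for four in five; this step's correction lies inside that range. On a further step of the class add 13.8 kcal/mol to the electronic barrier and keep a margin of 1.5 kcal/mol: that held in at least four of five counted steps. For this step the sum is 28.4 kcal/mol, the computed barrier 29.2 kcal/mol: a gap of 0.8 kcal/mol, inside the margin.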